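The question: by what path does the reaction `CC(C)(C)/[CH:2]=[CH:1]/[CH2:3][B:7](Cl)Cl>>CC(C)(C)[C@@H:2]([CH:1]=[CH2:3])[B:7](Cl)Cl` run, and how high is its barrier?

In the reactant `CC(C)(C)/[CH:2]=[CH:1]/[CH2:3][B:7](Cl)Cl`, B7 carries two chlorines and is bonded to the methylene carbon C3. C3 is joined to C1, C1 is double-bonded to C2, and C2 bears the tert-butyl group. In the product `[CH2:3]=[CH:1][C@@H:2]([B:7](Cl)Cl)C(C)(C)C`, B7 and the tert-butyl group both stand on C2, and C1 and C3 make up the terminal double bond. Boron has thus moved from one end of the three-carbon chain C3-C1-C2 to the other. B7-C2 forms and B7-C3 breaks. C1-C2 drops to a single bond, and C3-C1 rises to a double bond. The step drawn here, read from left to right, is a 1,3-borotropic shift of an allylboron compound.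

From the structures one would expect a cyclic transition state in which the empty boron orbital would bridge C2 and C3. The forecaster reasoned that the two bond changes were coupled through the same allyl pi system, so B7-C2 should form as B7-C3 breaks and the path should run in one stage with neither bond leading. It reasoned that the symmetric bridging geometry should place the transition state centrally. The forecaster argued that the two chlorines should make boron a stronger Lewis acid and stabilise the bridged transition state, while the tert-butyl group should add a penalty to the barrier.

Unless something else is named, an energy here is an electronic energy at B3LYP-D3(BJ)/def2-SVP in the gas phase, and a barrier is counted from the minimum at the reactant end of the path. By bond order is meant the Wiberg bond order in the IAO basis, by charge the IAO charge.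

Take B7 and its bonds to C2 and C3: at 26% of the stretch of the path in which the bonds change the electronic energy at B3LYP-D3(BJ)/def2-SVP in the gas phase is 13.4 kcal/mol above the minimum at the reactant end of the path, with B7-C2 at 2.30 Å (bond order 0.22), B7-C3 at 1.58 Å (0.92).

Where does the transition state lie? The transition state comes at 58% of the stretch of the path in which the bonds change. The blind forecast that the transition state would be central holds: the two forming and breaking bonds have made 57% of their change in bond order at the transition state, on average: by that measure (under 40% early, over 60% late) it is central; where it lies on the way, in per cent of the stretch, is another measure.

Do the two bonds to boron change together or one after the other? B7-C2 is half changed at 48% of the stretch of the path in which the bonds change, and B7-C3 is half changed at 60% of that stretch. B7-C2 is further along than B7-C3 at the transition state. On the sequence of the two bonds, the blind forecast that the two bonds would change together along the path has the numbers leaning against it: they put B7-C2 ahead of B7-C3, though not by enough on every measure for a firm call.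

How high is the transition state? The calculation gives a 21.5 kcal/mol barrier in electronic energy above the minimum at the reactant end of the path at ωB97M-V/def2-TZVP//B3LYP-D3(BJ)/def2-SVP in the gas phase. Beside it stands a 23.9 kcal/mol barrier in electronic energy above the minimum at the reactant end of the path at B3LYP-D3(BJ)/def2-SVP in the gas phase. The blind forecast of 20.0 kcal/mol for the barrier in electronic energy above the minimum at the reactant end of the path at B3LYP-D3(BJ)/def2-SVP in the gas phase came out 3.9 kcal/mol too low. As for the shape of the path, the blind forecast that the path would run in one stage holds: the path has a single stage.

Look next at B7-C2 and B7-C3 once more: at 74% of the stretch of the path in which the bonds change the electronic energy at B3LYP-D3(BJ)/def2-SVP in the gas phase is 20.3 kcal/mol above the minimum at the reactant end of the path, with B7-C2 at 1.61 Å (bond order 0.85), B7-C3 at 2.21 Å (0.29).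

The point at 74% of that stretch is not the path's end: its energy stands 16.9 kcal/mol above the minimum at the product end of the path. The calculation finds a 3.4 kcal/mol reaction energy in electronic energy between the minima at the two ends of the path at B3LYP-D3(BJ)/def2-SVP in the gas phase.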